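Let us take this one slowly, and you start with what is drawn. The reactant `C[N:6]1[C:8](=O)[CH2:2][C@@H:3]1c1cccc(C#N)c1` holds a ring of four atoms: a nitrogen, a carbonyl carbon, a methylene carbon and a carbon that carries one hydrogen. Who sits where? N6 bears a methyl group and is joined to both C8 and C3. C8 carries the carbonyl oxygen. C2 is the methylene carbon between C8 and C3. C3 carries a benzene ring, and that ring has a cyano group at the position meta to C3.

Now look at the products, `C[N:6]=[C:8]=O` and `N#Cc1cccc([CH:3]=[CH2:2])c1`. What has to happen to the ring? C2-C8 breaks and C3-N6 breaks, so the ring comes apart into two molecules. C2-C3 rises to a double bond and becomes the vinyl group on the arene. N6-C8 rises to a double bond, and the methyl group and the oxygen stay where they were.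

That leaves you with three questions. Do the two ring bonds go one after the other? Where on the way does the transition state lie? And how high is the barrier?

Before any number, two conventions. For everything that concerns how far a bond has come, bond orders are Wiberg bond orders in the IAO basis. For the energies, the level is B3LYP-D3(BJ)/def2-SVP in the gas phase and the energies are given in electronic energy, unless something else is named; a barrier is counted from the minimum at the reactant end of the path.

Now walk along the path from the reactant end, and keep your eyes on the two ring bonds. What do the bond at the aryl-bearing carbon and the bond at the carbonyl carbon look like at a first stop? In the calculation, at 26% of the stretch of the path in which the bonds change the electronic energy at B3LYP-D3(BJ)/def2-SVP in the gas phase is 43.4 kcal/mol above the minimum at the reactant end of the path, with C2-C8 at 1.54 Å (bond order 0.89), C3-N6 at 2.06 Å (0.57).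

Set the two lengths side by side, and the two bond orders as well; you can read for yourself what each bond is doing there. What to look at next? Move on to the top of the profile and put the same question to the same two bonds. Here the optimised path shows that at 68% of that stretch the energy is 49.9 kcal/mol, with C2-C8 at 1.68 Å (bond order 0.68), C3-N6 at 2.52 Å (0.18).

Is this point the saddle point? Yes: the transition state comes at 68% of the stretch of the path in which the bonds change.

With both stops in front of you, the question of sequence can be settled. As for the sequence of the two ring bonds, along the path C3-N6 changes before C2-C8.

That leaves the height. How much does it take to open this ring into its two fragments? For the path you have just walked, the computed profile has a barrier in electronic energy above the minimum at the reactant end of the path at B3LYP-D3(BJ)/def2-SVP in the gas phase that comes to 49.9 kcal/mol. Does a second treatment of the same geometries give the same figure? Single-point energies on those structures yield a barrier in electronic energy above the minimum at the reactant end of the path at ωB97M-V/def2-TZVP//B3LYP-D3(BJ)/def2-SVP in the gas phase that comes to 54.5 kcal/mol.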